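On seeing the two structures, the forecaster thought of a cyclic hand-over of groups across the double bond and expected no ionic route. The reaction is `[CH2:2]=[CH2:6].OO[C:1](=[O:8])[OH:7]>>OO[C:1]([O:8][CH2:6][CH3:2])=[O:7]`. As drawn, C2-H7 forms, C6-O8 forms and O7-H7 breaks, while C2-C6 drops from a double to a single bond and the carbonyl function moves from O8 to O7 within the acid. The reacting atoms C2, C6, O8, C1, O7 and H7 make up a ring of six atoms at the transition state. For naming, partner A is `[O:8]=[C:1]([OH:7])OO`, which bears C1, O7, O8 and H7, and partner B is `[CH2:2]=[CH2:6]`, which bears C2 and C6.

The forecaster reasoned that the alkene would offer the acid nothing to work with, and that both of its carbons would have to be pyramidalized. It reasoned further that the hydrogen would have to travel from oxygen to carbon while only a weak contact between the carbonyl oxygen and the alkene carbon was being built. A demanding climb was therefore expected. The peroxy group on C1 was thought to let the proton go readily, and it was thought to blunt the oxygen that attacks carbon. The forecaster judged that these two effects would cancel. The forecaster assumed that the reaction as a whole would release some energy, and it inferred that the saddle point should lie neither near the start nor near the end of the path. For the geometry, the new carbon-oxygen contact was expected to be still long, and the oxygen-hydrogen bond was expected to be clearly stretched.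

The geometry comes up before any energy. In partner A the optimised structures have O7-H7 measuring 0.98 Å at the reactant end of the path, and the same bond appears as O7-H7 measuring 1.34 Å at the transition state. On this stretch, the forecast of 1.25 Å for O7-H7 was 0.09 Å too short, which counts as a hit. The hydrogen's new attachment to carbon is seen in C2-H7 measuring 1.29 Å, to be set beside C2-H7 measuring 1.10 Å at the product end of the path. The contact between the carbonyl oxygen and the other alkene carbon is next. The saddle point shows C6-O8 measuring 2.04 Å at the transition state, whereas the ester has C6-O8 measuring 1.45 Å at the product end of the path. The blind forecast of 2.00 Å for C6-O8 at the transition state was 0.04 Å too short, which counts as a hit.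

How high does the ring lie above its two components? As a convention for the energies, what follows is electronic energy at ωB97M-V/def2-TZVP on geometries from B3LYP-D3(BJ)/def2-SVP in the gas phase wherever nothing else is named, with each barrier counted from the separated molecules. At the level of the geometries the calculation yields a barrier in electronic energy above the separated molecules at B3LYP-D3(BJ)/def2-SVP in the gas phase that comes to 21.8 kcal/mol. That figure can be divided between the two molecules: the 43.2 kcal/mol of electronic energy to distort partner A, the 10.3 kcal/mol of electronic energy to distort partner B and the electronic interaction energy of -31.7 kcal/mol between them add up to the barrier of 21.8 kcal/mol in electronic energy above the separated molecules at B3LYP-D3(BJ)/def2-SVP in the gas phase. With the refined energies the result is a barrier in electronic energy above the separated molecules at ωB97M-V/def2-TZVP//B3LYP-D3(BJ)/def2-SVP in the gas phase that comes to 29.0 kcal/mol. Regarding the height, the blind forecast of 43.0 kcal/mol for the barrier in electronic energy above the separated molecules at ωB97M-V/def2-TZVP//B3LYP-D3(BJ)/def2-SVP in the gas phase was 14.0 kcal/mol too high.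

What remains is the electronic look of the saddle point. Throughout this part, charges are IAO charges and bond orders are Wiberg bond orders in the IAO basis, at B3LYP-D3(BJ)/def2-SVP. Among the bonds of the ring, the analysis has C2-H7 with a bond order of 0.50 at the transition state, C6-O8 with a bond order of 0.32 and O7-H7 with a bond order of 0.33. The skeleton of the acid carries C1-O7 with a bond order of 1.42 and C1-O8 with a bond order of 1.38, and the former double bond of partner B stands as C6-C2 with a bond order of 1.39. Charge passes between the molecules as well: partner B has given up 0.18 e of charge at the transition state. Within partner B the two carbons differ; C6 goes from a charge of -0.27 e on C6 at the reactant end of the path to a charge of -0.02 e on C6 at the transition state. Its neighbour C2 goes from a charge of -0.28 e on C2 at the reactant end of the path to a charge of -0.45 e on C2 at the transition state. Expressed as progress along the path, the three forming and breaking bonds have made 48% of their change in bond order on average, and the calculation assigns a synchronicity of 0.88 at the transition state. As to where the saddle point lies, the blind forecast that the transition state would be central holds: the saddle point is central.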